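Which bonds have to be made and broken across `FC(F)[C:9]#[N+:3][S-:1].FC(F)(F)[N:6]=[CH2:2]>>FC(F)[C:9]1=[N:3][S:1][CH2:2][N:6]1C(F)(F)F`: C9-N6, S1-C2, C9-N3, N6-C2?

As drawn, from left to right, this step is a 1,3-dipolar cycloaddition of a nitrile sulfide to an imine.

What are the two molecules on the left? One is the nitrile sulfide, a chain running from C9 through N3 to S1. C9 carries a difluoromethyl group and a triple bond to N3; N3 bears a formal positive charge and S1 a formal negative charge. The other is the imine. Its C2 is a methylene end, double-bonded to N6, and N6 carries a trifluoromethyl group.

What stands on the right? One neutral molecule, a ring of five atoms. The ring runs from C9 to N3, S1, C2 and N6, and back to C9.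

Which bonds are new? Two bonds form. C9-N6 joins the nitrile carbon to the imine nitrogen, and S1-C2 joins the sulfur to the methylene carbon.

Which bonds are gone? No atom leaves its partner; what goes is multiple bonding. N6-C2 drops to a single bond. C9-N3, triple on the left, is a double bond on the right. The formal charges on N3 and S1 are gone as well.

All energies are electronic energies in the gas phase; one set of geometries, optimised at B3LYP-D3(BJ)/def2-SVP, serves both levels; a reaction energy is the difference between the separate, relaxed molecules of the two sides. At M06-2X/def2-TZVP this step's reaction energy is -48.6 kcal/mol; at ωB97M-V/def2-TZVP it is -52.7 kcal/mol: the reaction energy shifts by -4.1 kcal/mol. For this class (69 counted steps), the median shift is -4.5 kcal/mol and eight of ten fall between -5.3 kcal/mol and -3.7 kcal/mol; this step, one of those counted, lies inside that span. For a further step in this class, the reaction energy at ωB97M-V/def2-TZVP is estimated as the one at M06-2X/def2-TZVP less 4.5 kcal/mol, allowing 0.8 kcal/mol (how far that span reaches from its median); that margin is on the change of level alone. For this step the rule yields -48.6 kcal/mol less 4.5 kcal/mol, that is -53.1 kcal/mol; the calculation at ωB97M-V/def2-TZVP has -52.7 kcal/mol; the two values lie 0.4 kcal/mol apart, inside the margin.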